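`COC(=O)C[C:9]#[N+:5][S-:3].NC(=O)[CH:7]=[CH2:4]>>COC(=O)C[C:9]1=[N:5][S:3][C@H:7](C(N)=O)[CH2:4]1`

`Clc1ccc([C:9]#[N+:5][S-:3])cc1.NC(=O)[CH:7]=[CH2:4]>>NC(=O)[C@H:7]1[S:3][N:5]=[C:9](c2ccc(Cl)cc2)[CH2:4]1`

Taken from left to right as drawn, each of the two reactions is a 1,3-dipolar cycloaddition of a nitrile sulfide to an alkene.

Both reactions have the same alkene on the left-hand side: its double bond joins C4, a methylene end, to C7, which carries a carboxamide group. Beside the alkene stands the nitrile sulfide, in which C9 is triple-bonded to N5 and N5 is bonded to S3, with a formal positive charge on N5 and a formal negative charge on S3. The right-hand side of each reaction is one molecule, built around a five-membered ring of three carbons, one nitrogen and one sulfur. In both reactions C9-C4 forms and S3-C7 forms. C4-C7 drops to a single bond, and C9-N5, triple on the left-hand side, is a double bond on the right-hand side. The formal charges on N5 and S3 are gone. The one group changed from member to member is the group on C9, an atom whose bonds change. In the (methoxycarbonyl)methyl member, a methylene carbon is bonded directly to C9 and carries the methyl ester group, so the ester carbonyl carbon lies two bonds from C9. In the 4-chlorophenyl member, a benzene ring is bonded directly to C9 through one of its carbons, and the chlorine stands on the para carbon of that ring. On the left-hand side the group sits on the nitrile carbon; on the right-hand side it sits on the ring carbon between N5 and C4.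

A reaction energy is, for both members, the difference between the separate, relaxed molecules of the two sides, left-hand side subtracted from right-hand side; only the level changes; the reaction energies stay electronic and in the gas phase; two reaction energies within 1.0 kcal/mol of each other are too close to call; otherwise the more negative one is named as the lower; structures are not part of the comparison: reactants and products are those optimised at B3LYP-D3(BJ)/def2-SVP for both levels.

The reaction energies at M06-2X/def2-TZVP are -48.8 kcal/mol (the (methoxycarbonyl)methyl member) and -47.8 kcal/mol (the 4-chlorophenyl member): a difference of 1.0 kcal/mol, too close to call.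

The (methoxycarbonyl)methyl member has a reaction energy of -55.2 kcal/mol at ωB97M-V/def2-TZVP, the 4-chlorophenyl member one of -54.1 kcal/mol: the (methoxycarbonyl)methyl member is lower in reaction energy by 1.1 kcal/mol.

The difference, the 4-chlorophenyl member's reaction energy less the (methoxycarbonyl)methyl member's, is itself a reaction energy: that of a formal exchange, the 4-chlorophenyl member's reaction run forwards and the (methoxycarbonyl)methyl member's run backwards.

Putting ωB97M-V/def2-TZVP in place of M06-2X/def2-TZVP shifts the (methoxycarbonyl)methyl member's reaction energy by -6.4 kcal/mol and the 4-chlorophenyl member's by -6.3 kcal/mol; with its sign, the difference is +1.0 kcal/mol before and +1.1 kcal/mol after the change, 0.1 kcal/mol apart.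

For 1,131 counted pairs from 621 reactions of the class, a pair's difference changes by a median of 0.4 kcal/mol, against 6.0 kcal/mol for a reaction energy alone, both as sizes; in eight pairs out of ten the change is 0.8 kcal/mol or less; ranking is possible at M06-2X/def2-TZVP for 890 pairs: at ωB97M-V/def2-TZVP the ranking comes out the same in 823, opposite in none, too close to call in 67; this pair is one of the pairs counted for the class.

If a further pair from the class is to be judged, take the difference as it stands at M06-2X/def2-TZVP and use that value at ωB97M-V/def2-TZVP: eight pairs out of ten stay within 0.8 kcal/mol; in 823 of the 890 ranked pairs the lower member stays the same; for a single reaction energy the median shift is 6.0 kcal/mol: at least twice a difference's 0.4 kcal/mol; the accuracy of either level is not what these counts test.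

In this pair the difference changes by 0.1 kcal/mol, within the rule's 0.8 kcal/mol; no ranking can be given at M06-2X/def2-TZVP; at ωB97M-V/def2-TZVP the (methoxycarbonyl)methyl member is the lower.

How often such an estimate holds was counted on some computed cases of the class; for further cases it may hold less often.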